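The question: in the step `CC(C)(C)/[N:1]=[CH:7]/[C:6](C)=[C:4](C)[CH3:3]>>CC(C)(C)[NH:1]/[CH:7]=[C:6](/C)[C:4](C)=[CH2:3]`, which bonds change between which atoms, and how far does its barrier depend on the way it is calculated? H3-N1 has to form and H3-C3 has to break. The step drawn here, read from left to right, is a [1,5] sigmatropic shift of hydrogen from a methyl group, cis to the imine carbon and facing the lone pair of nitrogen, to the nitrogen of a 1-azadiene, giving a dienamine. The reactant carries a tert-butyl group on N1, and N1 is joined by a double bond to C7. C7 bears one hydrogen and is linked by a single bond to C6. C6 bears a methyl group and is joined by a double bond to C4. C4 bears a methyl group of its own beside C3, the methyl carbon that gives up H3 and keeps two hydrogens. In the product, N1 bears the former H3, the tert-butyl group and C7. C7-N1 drops to a single bond, C6-C7 rises to a double bond, C4-C6 drops to a single bond, and C3-C4 rises to a double bond, which makes C3 a methylene end. Counted from the reactant at its lowest located minimum: electronic energies, gas phase, geometries from B3LYP-D3(BJ)/def2-SVP throughout. +0.4 kcal/mol: by so much this step's barrier moves from M06-2X/def2-TZVP, 27.1 kcal/mol, to ωB97M-V/def2-TZVP, 27.5 kcal/mol. Computed alike, 193 steps of its class show a median move of +0.5 kcal/mol; eight of ten of those steps lie between +0.2 kcal/mol and +0.8 kcal/mol: this step lies inside that span. The ωB97M-V/def2-TZVP barrier of a next step computed alike is estimated from its M06-2X/def2-TZVP barrier by adding the class's median, and 0.3 kcal/mol is the allowance: eight of ten or more of the counted steps lay inside. The bare distance between this step's two barriers is 0.4 kcal/mol; once the median is added the distance is 0.1 kcal/mol (the sum: 27.6 kcal/mol): within the allowance. This step belongs to the 193 steps counted.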